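Start with what sits on the reacting atoms in `COC(=O)[CH:7]=[N+:1]=[N-:6].C[C:8]#[C:9]C>>COC(=O)[C@@H:7]1[N:1]=[N:6][C:9](C)=[C:8]1C`: C7, the carbon end of the diazo group, carries one hydrogen and a methyl ester group, while C8 and C9, the two carbons of the triple bond, each carry one methyl group. As drawn, from left to right, this step is a 1,3-dipolar cycloaddition of a diazo compound to an alkyne. The left side holds two molecules. One is the diazo ester `COC(=O)[CH:7]=[N+:1]=[N-:6]`, with the chain C7, N1, N6, a formal plus charge on N1 and a formal minus charge on N6. The other is the symmetrical alkyne `C[C:8]#[C:9]C`. The right side holds one molecule, `COC(=O)[C@@H:7]1[N:1]=[N:6][C:9](C)=[C:8]1C`, with a five-membered ring running C7, N1, N6, C9, C8. Two new bonds appear: C7-C8 forms and N6-C9 forms. No bond breaks outright. C7-N1 drops to a single bond. C8-C9, triple on the left, is a double bond on the right. N1 and N6 carry no formal charge in the ring. C7 is now a ring carbon with four single bonds, to N1, C8, its hydrogen and the ester carbon, and the drawing gives it a defined configuration. The energies are electronic, in the gas phase; both levels are run on one set of geometries, from B3LYP-D3(BJ)/def2-SVP; by reaction energy is meant the difference between the separate, relaxed molecules of the two sides. At B3LYP/def2-SVP this step's reaction energy is -37.8 kcal/mol; at B3LYP-D3(BJ)/def2-SVP it is -44.8 kcal/mol; that is a shift of -7.0 kcal/mol. For this class (479 counted steps), the shift has its median at -7.3 kcal/mol; -9.5 kcal/mol to -5.5 kcal/mol holds eight of ten; this step, one of those counted, lies inside that span. As to a further step of the class, the class's rule gives its reaction energy at B3LYP-D3(BJ)/def2-SVP as the one at B3LYP/def2-SVP less 7.3 kcal/mol, give or take 2.2 kcal/mol, that span's farthest reach from its median; what the margin covers is the shift's spread among the counted steps, not the error of either level. Worked on this step, -37.8 kcal/mol less 7.3 kcal/mol makes -45.1 kcal/mol; the calculation at B3LYP-D3(BJ)/def2-SVP has -44.8 kcal/mol, 0.3 kcal/mol away, inside the margin.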